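Start with what sits at the reacting atoms, and read it off the drawing. On the left stands `CC(=O)[CH:5]=[N+:9]=[N-:4]`, a diazo ketone: C5 carries one hydrogen and an acetyl group and is bonded to N9, the central nitrogen of the diazo unit, with N4 at its end. N9 bears the formal positive charge and N4 the formal negative one. Beside it stands `CC[C:3](C)=[S:7]`, a thioketone: C3 carries a methyl group and an ethyl group and is double-bonded to S7. On the right stands `CC[C@:3]1(C)[N:4]=[N:9][C@@H:5](C(C)=O)[S:7]1`. As drawn, from left to right, this step is a 1,3-dipolar cycloaddition of a diazo compound to a thiocarbonyl group. Which atoms meet? C5-S7 forms, and N4-C3 forms. What happens to the double bonds at those carbons? C5-N9 drops to a single bond, and S7-C3 drops to a single bond. What do you get? A five-membered ring of C3, N4, N9, C5 and S7, with no formal charge on N9 or N4. C3 keeps its methyl and ethyl groups, C5 its hydrogen and acetyl group, and the drawing gives each of these two carbons a defined configuration. As its zero a barrier has the separated molecules; the geometries are those optimised in the gas phase, and a solvent model enters by single-point energies on them; one level serves throughout, B3LYP-D3(BJ)/def2-SVP, and the energies are electronic. This step has a barrier of 5.7 kcal/mol in the gas phase and one of 8.2 kcal/mol in a conductor-like polarizable continuum model of acetonitrile, a shift of +2.5 kcal/mol with the change of medium. Looking at all 46 counted steps of this class, the barrier shifts by a median of +1.8 kcal/mol, in eight of ten steps by +0.8 kcal/mol to +2.6 kcal/mol; this step belongs to those counted and lies within that span. When a further step of the class is taken up, the estimate of the barrier in the conductor-like model of acetonitrile is the value in the gas phase plus 1.8 kcal/mol; the margin on that is 1.0 kcal/mol (so far does the span reach from its median); that margin is on the change of medium alone; with 1.0 kcal/mol of margin on 1.8 kcal/mol, eight cases of ten share the sign of the shift, while its size runs from +0.8 kcal/mol to +2.6 kcal/mol. With this step's own numbers the rule reads 5.7 kcal/mol plus 1.8 kcal/mol, or 7.5 kcal/mol; computed in the conductor-like model of acetonitrile, the barrier is 8.2 kcal/mol, a distance of 0.7 kcal/mol, inside the margin; with nothing added the gap would be 2.5 kcal/mol.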